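Let us put the drawing on the board: `O=C(C(F)(F)F)[C:1]1=[CH:2][CH:13]=[CH:4][CH2:3][CH2:5]1.C[C:8]#[C:7]C>>O=C(C(F)(F)F)[c:1]1[cH:2][cH:13][cH:4][cH:3][cH:5]1.C/[CH:8]=[CH:7]\C`. On the left, the six-membered carbon ring carries a carbonyl group at C1, and that carbonyl carries a trifluoromethyl group. Right next to C1 sits C5, a ring methylene carbon, and its neighbour C3 is the second ring methylene carbon. C3 lies next to C4, an end of the other ring double bond. The partner is a small molecule: C7 and C8 are joined by a triple bond, and each carries one methyl group. Reading across the arrow, H3-C3 breaks and C5-H5 breaks, while H3-C8 forms and H5-C7 forms. The ring comes out as a benzene ring, still carrying the carbonyl group, and the partner comes out as an alkene with its two methyl groups cis.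

The step drawn here, read from left to right, is a concerted transfer of two hydrogens from a cyclohexadiene to an alkyne.

How high is the saddle point of this step? And how much does that figure move when we change the kind of energy, the method or the medium? We need a convention: energies are given in electronic energy at ωB97M-V/def2-TZVP//B3LYP-D3(BJ)/def2-SVP in the gas phase, unless something else is named, and a barrier is counted from the separated molecules. On that footing the step has a barrier of 35.2 kcal/mol in electronic energy above the separated molecules at ωB97M-V/def2-TZVP//B3LYP-D3(BJ)/def2-SVP in the gas phase.

Now we go through the kinds of energy. Zero-point energy is the vibrational energy that a molecule keeps even in its lowest vibrational state. With that term included, the step shows a barrier of 32.4 kcal/mol in electronic energy with zero-point energy above the separated molecules at ωB97M-V/def2-TZVP//B3LYP-D3(BJ)/def2-SVP in the gas phase. Enthalpy comes next, with a barrier of 31.9 kcal/mol in enthalpy above the separated molecules at ωB97M-V/def2-TZVP//B3LYP-D3(BJ)/def2-SVP in the gas phase. For free energy we write down a barrier of 44.3 kcal/mol in free energy (harmonic, 1 atm) above the separated molecules at ωB97M-V/def2-TZVP//B3LYP-D3(BJ)/def2-SVP in the gas phase. Another treatment of the low modes gives a barrier of 44.7 kcal/mol in free energy (low modes after Grimme, 1 atm) above the separated molecules at ωB97M-V/def2-TZVP//B3LYP-D3(BJ)/def2-SVP in the gas phase. Another standard state gives a barrier of 42.4 kcal/mol in free energy (harmonic, 1 M) above the separated molecules at ωB97M-V/def2-TZVP//B3LYP-D3(BJ)/def2-SVP in the gas phase. With both changes in place, we have a barrier of 42.8 kcal/mol in free energy (low modes after Grimme, 1 M) above the separated molecules at ωB97M-V/def2-TZVP//B3LYP-D3(BJ)/def2-SVP in the gas phase.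

Next we keep the geometries and change the method. The barrier in electronic energy above the separated molecules in the gas phase, always with the saddle point and the minima on both sides as optimised at B3LYP-D3(BJ)/def2-SVP, comes to 23.9 kcal/mol at B3LYP-D3(BJ)/def2-SVP, 28.0 kcal/mol at B3LYP-D3(BJ)/def2-TZVP, 33.7 kcal/mol at M06-2X/6-31G(d) and 35.2 kcal/mol at ωB97M-V/def2-TZVP. How far do the others sit from the method of the geometry? With B3LYP-D3(BJ)/def2-SVP as the reference, B3LYP-D3(BJ)/def2-TZVP//B3LYP-D3(BJ)/def2-SVP gives a barrier, counted from the separated molecules, that is 4.1 kcal/mol higher, in electronic energy in the gas phase. With B3LYP-D3(BJ)/def2-SVP as the reference, M06-2X/6-31G(d)//B3LYP-D3(BJ)/def2-SVP gives a barrier, counted from the separated molecules, that is 9.8 kcal/mol higher, in electronic energy in the gas phase.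

What happens when we leave the gas phase for a continuum? The barrier, counted from the separated molecules, rises by 1.7 kcal/mol on the way from the gas phase into a conductor-like polarizable continuum model of acetonitrile, at B3LYP-D3(BJ)/def2-SVP, in electronic energy. The barrier, counted from the separated molecules, rises by 2.8 kcal/mol on the way from the gas phase into the SMD (solvation model based on density) continuum model of acetonitrile, at B3LYP-D3(BJ)/def2-SVP, in electronic energy. The barrier, counted from the separated molecules, moves by 0.9 kcal/mol, which counts as about the same, on the way from the gas phase into a conductor-like polarizable continuum model of toluene, at B3LYP-D3(BJ)/def2-SVP, in electronic energy. The barrier, counted from the separated molecules, rises by 2.1 kcal/mol on the way from the gas phase into the SMD (solvation model based on density) continuum model of toluene, at B3LYP-D3(BJ)/def2-SVP, in electronic energy.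

Where does the step lead? The path shows a reaction energy of -44.8 kcal/mol in electronic energy between the minima at the two ends of the path at B3LYP-D3(BJ)/def2-SVP in the gas phase. It also shows a reaction energy of -41.4 kcal/mol in electronic energy between the minima at the two ends of the path at ωB97M-V/def2-TZVP//B3LYP-D3(BJ)/def2-SVP in the gas phase.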